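`C/[N+:3]([O-:4])=[CH:7]/C#N.C1[CH:8]=[CH:2]1>>C[N:3]1[O:4][C@H:2]2C[C@H:8]2[C@@H:7]1C#N`

`C/[N+:3]([O-:4])=[CH:7]/C1CC1.C1[CH:8]=[CH:2]1>>C[N:3]1[O:4][C@@H:2]2C[C@@H:8]2[C@H:7]1C1CC1`

The two reactions shown share their class: either one, taken from left to right as drawn, is a 1,3-dipolar cycloaddition of a nitrone to an alkene.

Both the cyano member and the cyclopropyl member use the same alkene, cyclopropene, with its double bond between C8 and C2, and a nitrone carrying a methyl group on N3. On the left-hand side of each reaction stand these two separate molecules; the nitrone has a C7-N3 double bond, a positive formal charge on N3 and a negative one on O4. On the right-hand side stands one molecule: a five-membered ring of N3, O4, C2, C8 and C7, which shares the C8-C2 bond with the three-membered ring of the alkene. Two bonds are new in it: C7-C8 and O4-C2. C7-N3 drops to a single bond, C8-C2 drops to a single bond, and the formal charges on N3 and O4 are gone. No pair of atoms bonded on the left-hand side is parted on the right-hand side. The one group that is changed stands on C7: a cyano group in the cyano member, a cyclopropyl group in the cyclopropyl member. It sits directly on an atom whose bonds change: on the left-hand side on the carbon end of the C7-N3 double bond, on the right-hand side on the ring carbon bonded to N3 and C8.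

What is compared throughout is the reaction energy at B3LYP-D3(BJ)/def2-SVP in the gas phase; a reaction energy is, for both members, the difference between the separate, relaxed molecules of the two sides, left-hand side subtracted from right-hand side; reaction energies are ranked with their signs, the more negative being the lower, and not ranked at 1.0 kcal/mol or less apart; neither kind of energy has structures of its own: structures and harmonic frequencies are those of B3LYP-D3(BJ)/def2-SVP; in the free energies the temperature is 298.15 K and each molecule is an ideal gas at 1 atm; a product that is one molecule has less free motion than the two reactants had, and only the free energy counts that loss of entropy.

In electronic energy the cyano member shows a reaction energy of -53.4 kcal/mol, the cyclopropyl member one of -52.5 kcal/mol, 0.9 kcal/mol from each other: no lower member is named.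

In free energy the reaction energy of the cyano member is -35.7 kcal/mol and that of the cyclopropyl member -34.2 kcal/mol, so that the cyano member lies 1.5 kcal/mol lower.

The cyclopropyl member's reaction energy less the cyano member's equals the energy of an exchange on paper, in which the cyclopropyl member's reaction runs forwards and the cyano member's backwards.

On going from electronic energy to free energy the reaction energy of the cyano member shifts by +17.7 kcal/mol, the one of the cyclopropyl member by +18.3 kcal/mol; the difference was +0.9 kcal/mol and becomes +1.5 kcal/mol: a change of 0.6 kcal/mol.

From 353 reactions of this class 286 pairs were formed and counted: by size, reaction energies shift by 17.5 kcal/mol in the median and differences change by 0.5 kcal/mol; eight in ten differences change by no more than 1.0 kcal/mol; of 195 pairs with a lower member in electronic energy, that member is still the lower in free energy in 174, the other one in none, and the call is too close in 21; the pairs counted for the class include this pair.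

On a further pair from this class, no correction is applied: the difference in electronic energy is taken over in free energy, and eight times out of ten that misses by 1.0 kcal/mol or less; the lower member stays the lower in 174 of 195 pairs that can be ranked; one reaction energy alone shifts by 17.5 kcal/mol in the median, at least double the 0.5 kcal/mol of a difference; agreement between the two settings is counted; the accuracy of the harmonic treatment is a separate matter.

This pair: a change of 0.6 kcal/mol in the difference, within the 1.0 kcal/mol that covers eight pairs in ten; the call is too close in electronic energy; in free energy the lower reaction energy belongs to the cyano member.

How often such an estimate holds was counted on some computed cases of the class; for further cases it may hold less often.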